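`[CH:7]#[N+:3][O-:2].CC(C)(C)[C:9]#[CH:6]>>CC(C)(C)[c:9]1[o:2][n:3][cH:7][cH:6]1`

`Cl[C:7]#[N+:3][O-:2].CC(C)(C)[C:9]#[CH:6]>>CC(C)(C)[c:9]1[o:2][n:3][c:7](Cl)[cH:6]1`

As drawn, from left to right, either reaction is a 1,3-dipolar cycloaddition of a nitrile oxide to an alkyne.

The single change between the two structures is the group on C7: a hydrogen atom in the hydrogen member, a chlorine atom in the chloro member. C7 is the carbon end of the nitrile oxide. It is triple-bonded to N3, which carries the formal positive charge, and N3 is bonded to O2, which carries the formal negative charge. The partner in both members is one terminal alkyne, with a triple bond between C6, which bears a hydrogen atom, and C9, which bears a tert-butyl group. In both reactions two bonds form: C7-C6 joins the carbon end of the nitrile oxide to the terminal alkyne carbon, and O2-C9 joins the oxygen end to the alkyne carbon that holds the tert-butyl group. The varied group therefore sits directly on an atom that gains a bond. No bond is drawn as breaking: C7-N3 and C6-C9, triple in the reactants, remain as ring bonds. Each product is an isoxazole, a ring of five atoms running O2, N3, C7, C6, C9, and the group on C7 stays in place.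

One set of geometries, from B3LYP-D3(BJ)/def2-SVP, serves both levels; no lower barrier is named where the two lie within 1.0 kcal/mol; the kind of energy and the medium stay the same throughout: electronic energy, in the gas phase; for either member a barrier is the height above the separated molecules.

At B3LYP-D3(BJ)/def2-SVP the barrier is 10.1 kcal/mol for the hydrogen member and 4.5 kcal/mol for the chloro member, a gap of 5.6 kcal/mol with the chloro member as the lower.

The hydrogen member's barrier stands at 12.6 kcal/mol and the chloro member's at 7.1 kcal/mol at B3LYP-D3(BJ)/def2-TZVP; between the two lies a gap of 5.5 kcal/mol, the chloro member being the lower.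

Between B3LYP-D3(BJ)/def2-SVP and B3LYP-D3(BJ)/def2-TZVP the two barriers move by +2.5 kcal/mol (the hydrogen member) and +2.6 kcal/mol (the chloro member): the gap (the chloro member's barrier less the hydrogen member's) goes from -5.6 kcal/mol to -5.5 kcal/mol and so moves by 0.1 kcal/mol.

Over 244 counted pairs, made of 171 reactions of this class, the median size of a barrier's move is 2.5 kcal/mol, that of a gap's move 0.3 kcal/mol; 0.8 kcal/mol or less is the move of eight gaps in ten; the order that is called at B3LYP-D3(BJ)/def2-SVP, in 130 pairs, stands at B3LYP-D3(BJ)/def2-TZVP in 112, is turned round in none and is too close to call in 18; this pair is one of those counted.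

Where a further pair of the class comes in, the gap at B3LYP-D3(BJ)/def2-TZVP is estimated as the gap at B3LYP-D3(BJ)/def2-SVP, plus or minus 0.8 kcal/mol in eight cases of ten; a barrier by itself moves by 2.5 kcal/mol in the median, at least twice as far as a gap (0.3 kcal/mol); these numbers leave aside how near either level comes to the truth.

The gap of this pair moves by 0.1 kcal/mol, which lies within the 0.8 kcal/mol that covers eight cases of ten; the pair's order holds: the chloro member has the lower barrier at B3LYP-D3(BJ)/def2-SVP and at B3LYP-D3(BJ)/def2-TZVP.

How often such an estimate holds was counted on some computed cases of the class; for further cases it may hold less often.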